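`[CH3:8][OH:1].C[C:6](C)=[N:3]c1c(F)c(F)c(F)c(F)c1F>>[CH2:8]=[O:1].C[CH:6](C)[NH:3]c1c(F)c(F)c(F)c(F)c1F`

`[CH3:8][OH:1].C[C:6](C)=[N:3]c1cc(F)cc(F)c1>>[CH2:8]=[O:1].C[CH:6](C)[NH:3]c1cc(F)cc(F)c1`

Each of the two reactions drawn here, read from left to right, is an uncatalysed transfer of two hydrogens from an alcohol to an imine.

The pentafluorophenyl member and the 3,5-difluorophenyl member share the same hydrogen source, methanol, and the same reacting core on the imine side. Methanol's carbon C8 carries the hydrogen H8, and its oxygen O1 carries the hydrogen H1. The imine carbon C6 bears two methyl groups and is double-bonded to the nitrogen N3. Any bench chemist can read the bond changes straight off the drawing, and they are identical in both members. Two bonds form, H8-C6 and H1-N3, and two break, H8-C8 and O1-H1. C8-O1 rises to a double bond, and C6-N3 drops to a single bond. The products are formaldehyde and a secondary amine. In that amine, C6 holds the former H8, its two methyl groups and N3, and N3 holds the former H1 and the aromatic ring.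

The one group that changes is that ring, and it is bonded directly to N3, an atom that takes on a new bond. No bond of the ring itself forms or breaks. In the pentafluorophenyl member, all five ring carbons other than the one bonded to N3 carry fluorine. In the 3,5-difluorophenyl member, fluorine stands on two ring carbons, positions three and five, and the other three open ring positions carry hydrogen.

All barriers here come from one level, B3LYP-D3(BJ)/def2-SVP, in the gas phase; the geometries come from B3LYP-D3(BJ)/def2-SVP for both kinds of energy, the harmonic frequencies from the same level; the two barriers have the same kind of zero: the separated molecules; gaps of 1.0 kcal/mol or less are left uncalled; 298.15 K and 1 atm, ideal gas, are the conditions of the free energies; two freely moving molecules have become one body at the saddle point, which trades translation and rotation for vibration, and the free energy counts this trade where the electronic energy does not.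

In electronic energy the calculation gives 23.5 kcal/mol for the pentafluorophenyl member and 19.4 kcal/mol for the 3,5-difluorophenyl member: the 3,5-difluorophenyl member has the lower barrier, by 4.1 kcal/mol.

The barriers in free energy are 34.4 kcal/mol for the pentafluorophenyl member and 32.1 kcal/mol for the 3,5-difluorophenyl member: the 3,5-difluorophenyl member has the lower barrier, by 2.3 kcal/mol.

The pentafluorophenyl member's barrier moves by +10.9 kcal/mol from electronic energy to free energy, the 3,5-difluorophenyl member's by +12.7 kcal/mol; with its sign, as the 3,5-difluorophenyl member's barrier less the pentafluorophenyl member's, the gap reads -4.1 kcal/mol and then -2.3 kcal/mol: a move of 1.8 kcal/mol.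

Across 192 counted pairs of 189 reactions in this class, by size, the median move is 10.4 kcal/mol for a barrier and 0.4 kcal/mol for a gap, and eight gaps of ten move by 1.0 kcal/mol or less; of the 103 pairs with a called gap in electronic energy the order is the same in free energy for 88, the other way round for none and too close to call for 15; this pair is one of those counted.

As for a further pair of this class, the gap in free energy is usually found within 1.0 kcal/mol of the gap in electronic energy; against a gap's 0.4 kcal/mol, a barrier's own median move is 10.4 kcal/mol: twice as much or more; these numbers are on the change of the kind of energy alone, not on how true the harmonic treatment is.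

Here the gap moves by 1.8 kcal/mol, which is beyond the allowance of 1.0 kcal/mol; the 3,5-difluorophenyl member has the lower barrier in electronic energy and in free energy alike: the order holds.

How often such an estimate holds was counted on some computed cases of the class; for further cases it may hold less often.

Outside that comparison, on the same geometries, the more reliable ωB97M-V/def2-TZVP gives electronic barriers of 34.8 kcal/mol for the pentafluorophenyl member and 31.3 kcal/mol for the 3,5-difluorophenyl member.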